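Problem: for `C[O:8][C:1](C)(C)[C@H:5](O)[C:4]#N>>C[O:8][C@H:5](O)[C:1](C)(C)[C:4]#N`, how high is the barrier above the reactant, and what is the reaction energy? The answer is wanted in the following convention. The RGD1 data set gives the saddle point and the energies: electronic energies at B3LYP-D3/TZVP in the gas phase, each side as the set optimised it. Ours, on the set's geometries, are the bond orders (Wiberg, IAO basis) and the IAO charges, at B3LYP-D3(BJ)/def2-SVP. The set assigned the saddle point to this reaction with a trained classifier, and it reports no path followed from it at a DFT level.

Solution. The drawn structures show a cyano group and a methoxy group on neighbouring carbons, and in the product the two groups have changed places. C5-C4 breaks and C1-C4 forms. C1-O8 breaks and C5-O8 forms. The reacting atoms C1, C4, C5 and O8 make a ring of four atoms at the saddle point.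

How high should such an exchange stand? The forecaster reasoned that nothing leaves or enters and that no medium could support separated charges. It reasoned that both migrating groups would therefore bridge the two carbons through partial bonds. The forecaster thought that the methyl groups and the hydroxyl group would ease positive character on the two carbons. It expected the cost of stretching two strong bonds in a four-centre arrangement to be great all the same. The forecaster expected oxygen to bridge more tightly than the nitrile carbon, so that the new bond to oxygen would be the shorter of the two contacts at C5.

For the climb the calculation gives a barrier of 77.2 kcal/mol above the reactant. On this height: the blind forecast of 56.0 kcal/mol for the barrier was 21.2 kcal/mol too low. The two sides differ by a reaction energy that comes to -10.8 kcal/mol. The way back has an 88.0 kcal/mol reverse barrier above the product.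

How do the four contacts look at the saddle point? The calculation gives lengths of 2.49 Å for C1-C4 and 1.78 Å for C5-O8 and 2.45 Å for C5-C4 and 1.86 Å for C1-O8 at the transition state. On the oxygen contact at C5: the forecast of 2.00 Å for C5-O8 was 0.22 Å too long. On the cyano contact at C5: the forecast of 2.05 Å for C5-C4 was 0.40 Å too short. The cyano carbon is weakly tied to both carbons, because the bond order of C1-C4 at the transition state, 0.15, is smaller than that of C5-O8, 0.47, and the bond order of C1-O8 at the transition state, 0.44, is larger than that of C5-C4, 0.14. It appears there as C4 with a charge of -0.36 e at the transition state.

In short: a barrier of 77.2 kcal/mol above the reactant at B3LYP-D3/TZVP; a reaction energy of -10.8 kcal/mol at B3LYP-D3/TZVP.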